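Start with the groups that sit on and next to the reacting atoms, and read them off the reaction as drawn: `C=C/[CH:7]=[N+:6](/C)[O-:5].C[C:3]([N+](=O)[O-])=[CH2:8]>>C=C[C@@H:7]1[N:6](C)[O:5][CH2:8][C@@:3]1(C)[N+](=O)[O-]`. As drawn, from left to right, this step is a 1,3-dipolar cycloaddition of a nitrone to an alkene.

What do you find in the nitrone, `C=C/[CH:7]=[N+:6](/C)[O-:5]`? C7 carries one hydrogen and a vinyl group, and a double bond joins it to N6. N6 bears a methyl group and O5. The drawing puts a positive formal charge on N6 and a negative formal charge on O5, so the reacting part of this molecule is the chain C7, N6, O5, with the vinyl group attached at its carbon end.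

And the alkene, `C[C:3]([N+](=O)[O-])=[CH2:8]`? C3 carries a methyl group and a nitro group. C8 is a methylene end with two hydrogens, and a double bond joins it to C3.

Which atoms meet? Two bonds form: C7-C3 and O5-C8. C7-N6 drops to a single bond, and C3-C8 drops to a single bond. At the saddle point the reacting atoms form a ring of five atoms, and the calculation has this transition state as endo.

What is new in the product, `C=C[C@@H:7]1[N:6](C)[O:5][CH2:8][C@@:3]1(C)[N+](=O)[O-]`? The two new bonds close a five-membered ring in which N6 and O5 remain bonded to each other. C7 now bears its hydrogen and the vinyl group inside that ring, while C3 bears the methyl and nitro groups. N6 and O5 carry no formal charge any more, and C7 and C3 are drawn as stereocentres.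

Barriers from the separated molecules, in electronic energy, in the gas phase, on geometries optimised at B3LYP-D3(BJ)/def2-SVP. At B3LYP-D3(BJ)/def2-SVP this step's barrier is 3.2 kcal/mol, at ωB97M-V/def2-TZVP 7.8 kcal/mol: a move by +4.6 kcal/mol. Of its class 299 steps are computed alike: for them that move has a median of +5.3 kcal/mol, and eight of ten lie between +4.1 kcal/mol and +6.8 kcal/mol: this step lies inside that span. In eight of ten or more of these steps the class's median, added to the barrier at B3LYP-D3(BJ)/def2-SVP, gave the barrier at ωB97M-V/def2-TZVP to within 1.5 kcal/mol: on a next step of the class computed alike allow for that much. This step's own sum, 8.5 kcal/mol, misses its barrier at ωB97M-V/def2-TZVP by 0.7 kcal/mol: within the allowance; with nothing added the two barriers lie 4.6 kcal/mol apart; this step is one of the 299 steps counted.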